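In `C[C:9](=[CH2:7])[N-:4][N+:1]#[C:8]c1ccccc1>>C[C:9]1=[N:4][N:1]=[C:8](c2ccccc2)[CH2:7]1`, the bond to be made is C8-C7, and the bonds to be given up are the third bond of C8-N1 and the second bond of C9-C7. As drawn, from left to right, this step is a 1,5-electrocyclisation of an N-vinyl nitrile imine.

In the reactant `[CH2:7]=[C:9](C)[N-:4][N+:1]#[C:8]c1ccccc1` the five reacting atoms stand in an open chain, read from one end as C7, C9, N4, N1, C8. C7 is a methylene end, joined to C9 by a double bond. C9 also carries a methyl group and has a single bond to N4. N4 bears the formal negative charge and has two neighbours, C9 and N1. N1 bears the formal positive charge and is joined to C8 by a triple bond. C8 carries the phenyl group. The two chain ends, C7 and C8, share no bond in this structure. The methyl group, the phenyl group and the two hydrogens on C7 stay bonded to the same atoms throughout the drawn change.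

Joining C8 to C7 closes the chain. C8-C7 forms as a new single bond, and C9-C7 drops to a single bond. N4-C9 rises to a double bond. C8-N1 goes from the triple bond of the reactant to a double bond. The two nitrogen atoms have a single bond between them in both drawn structures. The product `C[C:9]1=[N:4][N:1]=[C:8](c2ccccc2)[CH2:7]1` is a five-membered ring with a carbon-nitrogen double bond on each side of the nitrogen pair, and C7 is the methylene link between C8 and C9. The ring carries zero formal charge on every atom.

In this class one molecule passes through the saddle point; level, geometries and harmonic frequencies: B3LYP-D3(BJ)/def2-SVP, gas phase; both barriers count from the reactant at its lowest located minimum. Zero-point energy is what a molecule's vibrations keep at absolute zero; a barrier takes in its change from starting point to saddle point. In electronic energy 17.1 kcal/mol, with zero-point energy 16.4 kcal/mol: this reaction's correction comes to -0.7 kcal/mol. In the 99 reactions counted for this class the median correction is -0.7 kcal/mol, four in five from -0.8 kcal/mol to -0.5 kcal/mol. For a further reaction of the class: its electronic barrier less 0.7 kcal/mol, margin 0.2 kcal/mol: enough in at least four of five counted reactions. For this reaction the median correction gives 16.4 kcal/mol, the computed barrier 16.4 kcal/mol: a gap of 0.0 kcal/mol, inside the margin.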